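Which bonds are made and broken in `Br[C:5]([CH:6]=[CH2:3])=[CH2:9].[CH2:2]=[O:7]>>Br[C:5]1=[CH:6][CH2:3][O:7][CH2:2][CH2:9]1`, and how high is the barrier of this step?

The step drawn here, read from left to right, is a hetero-Diels-Alder reaction of a diene with a heterodienophile.

Two bonds form: C9-C2 and C3-O7. The diene is a chain of four carbons, C9, C5, C6 and C3, with double bonds at C9-C5 and C6-C3 and a single bond at C5-C6. Both ends of the chain, C9 and C3, are methylene carbons; C5 bears the bromine and C6 one hydrogen. The other molecule is formaldehyde, with a methylene carbon at C2 double-bonded to O7. C2-O7 drops to a single bond, as do C9-C5 and C6-C3, and C5-C6 rises to a double bond. What is new is a six-membered ring of five carbons and one oxygen, in which O7 bears C3 and C2.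

Measured from the separated molecules, the two barriers share one level, B3LYP-D3(BJ)/def2-SVP in the gas phase, which also gave geometries and harmonic frequencies; in this class two molecules meet at the saddle point. Vibrations keep half a quantum each even at absolute zero: the zero-point energy; its change on the way to the saddle point goes into the barrier. For this step the calculation gives 16.4 kcal/mol in electronic energy and 19.2 kcal/mol with zero-point energy: its correction is +2.8 kcal/mol. Counted over 630 of the class's steps, the correction has a median of +2.0 kcal/mol; the middle four fifths reach from +1.4 kcal/mol to +2.5 kcal/mol; the step told here lies over that range. With only the electronic barrier of a further step in hand: add 2.0 kcal/mol, keep 0.6 kcal/mol as margin; at least four of five counted steps lay inside. Checked on this step itself: 18.4 kcal/mol from the rule, 19.2 kcal/mol from the calculation, a distance of 0.8 kcal/mol, outside the margin.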